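`C/[CH:9]=[N+:6](/C)[O-:1].FC(F)(F)OC[C:4]#[CH:8]>>C[C@H:9]1[N:6](C)[O:1][C:4](COC(F)(F)F)=[CH:8]1`

`C/[CH:9]=[N+:6](/C)[O-:1].c1cc(C[C:4]#[CH:8])co1>>C[C@H:9]1[N:6](C)[O:1][C:4](Cc2ccoc2)=[CH:8]1`

Read from left to right, both reactions drawn here are of one class: each is a 1,3-dipolar cycloaddition of a nitrone to an alkyne.

Same in both: the nitrone. C9 carries a methyl group and one hydrogen and is double-bonded to N6; N6 carries the positive charge, a second methyl group and O1, which carries the negative charge. The other molecule in each case is a terminal alkyne, with the hydrogen on C8 and a methylene carbon on C4. Two bonds form in both reactions: C9-C8 and O1-C4. No bond breaks outright as drawn. C9-N6 drops to a single bond, and C8-C4 goes from triple to double. The one thing changed is what hangs on that methylene. In the trifluoromethoxy member, drawn on top, it is a trifluoromethoxy group: an oxygen on the methylene, and on that oxygen a carbon with three fluorines. In the 3-furyl member it is a furan, a five-membered ring with one oxygen, joined through a ring carbon that is not bonded to that oxygen. Either group sits one atom away from C4, with the methylene in between. Each product is a neutral five-membered ring running O1, N6, C9, C8, C4, with the changed group on the methylene at C4.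

The numbers compared are barriers at B3LYP-D3(BJ)/def2-SVP in the gas phase; no lower barrier is named where the two lie within 1.0 kcal/mol; one set of geometries, from B3LYP-D3(BJ)/def2-SVP, serves both kinds of energy, and the harmonic frequencies come from there too; the two barriers have the same kind of zero: the separated molecules; to get the zero-point-corrected energy, the harmonic vibrations' zero-point energy is added to the electronic energy.

In electronic energy one finds a barrier of 5.2 kcal/mol for the trifluoromethoxy member and of 7.5 kcal/mol for the 3-furyl member; between the two lies a gap of 2.3 kcal/mol, the trifluoromethoxy member being the lower.

The trifluoromethoxy member's barrier stands at 6.4 kcal/mol and the 3-furyl member's at 8.9 kcal/mol in the zero-point-corrected energy; the trifluoromethoxy member's is the lower by 2.5 kcal/mol.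

The change from electronic energy to the zero-point-corrected energy moves the trifluoromethoxy member's barrier by +1.2 kcal/mol and the 3-furyl member's by +1.4 kcal/mol: the gap (the 3-furyl member's barrier less the trifluoromethoxy member's) goes from +2.3 kcal/mol to +2.5 kcal/mol and so moves by 0.2 kcal/mol.

Over 266 counted pairs, made of 274 reactions of this class, a single barrier moves by a median of 1.2 kcal/mol, the gap of a pair by a median of 0.1 kcal/mol, signs left aside; eight of ten gaps stay within 0.3 kcal/mol; among the 183 pairs with a called gap in electronic energy the order is the same in the zero-point-corrected energy for 178, the other way round for none and too close to call for 5; this pair is among those counted.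

When a further pair of the class is taken up, the gap in the zero-point-corrected energy is usually found within 0.3 kcal/mol of the gap in electronic energy; the barriers themselves move at least twice as far: 1.2 kcal/mol in the median against 0.1 kcal/mol; what is counted is what the change of the kind of energy does to a pair's gap, not the error of the harmonic treatment.

This pair's own move of the gap, 0.2 kcal/mol, lies within the 0.3 kcal/mol that covers eight cases of ten; and the order stands: the lower barrier is the trifluoromethoxy member's in electronic energy and in the zero-point-corrected energy.

How often such an estimate holds was counted on some computed cases of the class; for further cases it may hold less often.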